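This compound is a chain of aromatic rings. A fused heterocycle rich in nitrogen carries a tertiary alcohol side chain on its six-membered ring, and its five-membered ring is joined by a single bond to a benzene ring. That benzene ring is joined by another single bond to a pyridine ring.

`n1c2nc(cnn2c(c1)-c1cc[c:7]([c:3]([cH:10]1)-[c:1]1[c:5](cnc[cH:9]1)[C:4]#N)[F:2])C(C)(O)C`

The part that moves is C3-C1, with C3 in the benzene ring and C1 para to the pyridine nitrogen. The motion is the passage of two linked aromatic rings through a common plane. Next to the axis, C10 bears a hydrogen, C7 bears a fluorine, C9 bears a hydrogen and C5 bears a cyano group. In the flat form C7 lines up with C9, and C10 with C5. Behind structures and energies stands OrbMol v2, which is a neural network potential.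

The forecaster read the drawing and began from the parent biaryl, where pairs of hydrogens meet on both edges of the flat form and make flattening cost a little. Fluorine was judged to add hardly anything, being compact, and its contact with the hydrogen on C9 was even taken as faintly attractive, the electron-poor pyridine ring polarising that hydrogen. The cyano group looked slim, yet its attached carbon C4 seemed likely to press firmly against the hydrogen on C10, and that edge was given most of the strain. The forecaster also noted that this flat form kept the two substituents on opposite sides and avoided the much worse meeting of fluorine with cyano. Some conjugation between a fairly electron-rich fluorinated ring and an electron-poor cyanopyridine was counted as paying back part of the cost. The fused heterocycle and the alcohol side chain were set aside as too distant to matter. The forecast was a modest barrier and a resting twist a little beyond that of the parent biaryl.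

Here is what came back from the run, point by point. The potential approximates ωB97M-V with def2-TZVPD. The angle between the two ring planes is about 50° at the start, 0° at the saddle and about 50° at the end. For the twist at the start the guess, 50°, equals what was computed. The dihedral angle C7-C3-C1-C5 is 179° at the transition state.

Now look at the contacts on each edge of the molecule. Where C7 passes C9, the nearest approach is F2···H9 at 1.98 Å. On the edge where C10 faces C5, the closest contact at the saddle point is H10···C4 at 2.12 Å. The axis itself and the angle beside it come next. C3-C1 is 1.50 Å at the transition state, against 1.48 Å at the start and 1.48 Å at the end. The angle C7-C3-C1 reads 124° at the saddle point, against 122° at the start and 121° at the end.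

Now for the energies. Barriers count from the first minimum, as gas-phase electronic energy. The rotation crosses a saddle point 6.4 kcal/mol above the start. The barrier is that of a single initial conformer. Counted from the start, the final form is 1.0 kcal/mol higher, which leaves a barrier of 5.4 kcal/mol for the way back. The guess for the barrier, 3.8 kcal/mol, lay 2.6 kcal/mol too low. The passage with C7 facing C5 was not computed.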